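Student: When these two molecules join into a four-membered ring, how high is the barrier, and what does the transition state look like?

Tutor: The forecaster's first thought on seeing the structures was that two cumulated carbon-carbon double bonds would close a four-membered ring. As drawn, from left to right, this step is a [2+2] cycloaddition of two ketenes to a cyclobutane-1,3-dione. Partner A is `CC[CH:6]=[C:9]=O`, which bears C6 and C9, and partner B is `C[C:4](C)=[C:3]=O`, which bears C3 and C4. Let us read the drawing before anything else. C6 carries the ethyl group and one hydrogen, and C4 carries the two methyl groups. C9 and C3 are the carbons bound to oxygen. In the product C6 is joined to C3 and C9 is joined to C4, so a ring closes with C9 and C3 as its two carbonyl carbons.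

Now follow the forecaster from that drawing. The forecaster reasoned that a synchronous closure of two double bonds would be orbitally disfavored. It expected one partner to act as a nucleophile at its terminal carbon and the other to act as an electrophile at its central carbon. It expected one bond to run well ahead of the other within a single transition state. The forecaster thought that the two methyl groups would make C4 the more nucleophilic terminus. The forecaster judged C9 to be the electrophilic carbon that C4 would attack. The forecaster concluded that C9-C4 would be the short, largely formed bond at the saddle point. C6-C3 was expected to stay long, with only weak bonding begun. The forecaster reasoned, mistakenly, that the methyl groups would also find relief in the tetrahedral product, where they are in fact more crowded than in the ketene. It thought that they would stabilize the positive character developing at the central carbon of partner B. From these arguments the forecaster guessed a figure for the barrier above the complex of the two partners. The forecaster pictured a central transition state.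

Now for the calculation. The level is ωB97M-V/def2-TZVP//B3LYP-D3(BJ)/def2-SVP in the gas phase and the energies are given in electronic energy, unless something else is named; a barrier is counted from the complex of the two partners. Between the complex and the ring lies a saddle point with a single imaginary frequency of 183i cm-1. The path as a whole carries a reaction energy in electronic energy between the minima at the two ends of the path at ωB97M-V/def2-TZVP//B3LYP-D3(BJ)/def2-SVP in the gas phase that comes to -28.1 kcal/mol.

How high is the climb to that saddle point? Keeping the structures of the saddle point and of the minima on both sides as B3LYP-D3(BJ)/def2-SVP gave them, the barrier in electronic energy above the complex of the two partners in the gas phase is 22.5 kcal/mol at B3LYP-D3(BJ)/def2-SVP, 25.0 kcal/mol at B3LYP/6-31G(d), 18.6 kcal/mol at PBE0-D3(BJ)/def2-SVP, 24.1 kcal/mol at ωB97X-D/6-311+G(d,p) and 25.0 kcal/mol at ωB97M-V/def2-TZVP. The blind forecast of 21.0 kcal/mol for the barrier in electronic energy above the complex of the two partners at ωB97M-V/def2-TZVP//B3LYP-D3(BJ)/def2-SVP in the gas phase lies 4.0 kcal/mol under the calculated value.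

What does each molecule pay on the way up? The electronic distortion energy of partner A at B3LYP-D3(BJ)/def2-SVP in the gas phase, 13.6 kcal/mol, is smaller than that of partner B, 36.3 kcal/mol. Against those costs stands an electronic interaction energy of -33.4 kcal/mol between the two distorted partners at the transition state at B3LYP-D3(BJ)/def2-SVP in the gas phase.

Let us turn to the geometry of the two new bonds at the saddle point. The optimised structure has C6-C3 at 1.64 Å at the transition state. The forecast of 2.65 Å for C6-C3 is 1.01 Å longer than the calculated value. The other new bond appears as C9-C4 at 2.69 Å. The forecast of 2.00 Å for C9-C4 is 0.69 Å shorter than the calculated value. The finished ring has C6-C3 at 1.54 Å at the product end of the path and C9-C4 at 1.55 Å.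

Lengths give us one view, and electron sharing gives us another. By bond order is meant the Wiberg bond order in the IAO basis, by charge the IAO charge, at B3LYP-D3(BJ)/def2-SVP. C6-C3 has made 79% of its change in bond order at the transition state, and C9-C4 has made 15% of its change in bond order. Inside the two partners the saddle point shows C6-C9 with a bond order of 1.19 and C4-C3 with a bond order of 1.42. On average the two forming bonds stand at 47% of their change in bond order. The blind forecast that the transition state would be central holds: the transition state is central.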